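I start with the drawings. `COC[n:6]1[n:9][n:8][c:2](C(F)(F)F)[n:3]1` and `CC(C)C[n:6]1[n:9][n:8][c:2](C(F)(F)F)[n:3]1` are both five-membered rings of four nitrogens and one carbon. C2 carries a trifluoromethyl group in both. N6 carries the group that varies: methoxymethyl in one member, isobutyl in the other. Everything else is the same.

Now the reaction, written for the methoxymethyl member: `COC[n:6]1[n:9][n:8][c:2](C(F)(F)F)[n:3]1>>COC[N-:6][N+:3]#[C:2]C(F)(F)F.[N:9]#[N:8]`. N6-N9 breaks. C2-N8 breaks in the same step. N9 and N8 leave as dinitrogen. The chain left behind has a negative formal charge on N6 and a positive one on N3, and it is drawn with a triple bond between N3 and C2.

I place the change. The varied group stands directly on N6, an atom that loses a bond. In the methoxymethyl group the oxygen sits one carbon away from N6.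

From the structures the forecaster reasoned that N6 would become anionic as the ring opened. It expected any group that stabilises that charge to lower the barrier. It thought the isobutyl group would do nothing special. The forecaster argued that the oxygen would withdraw density from N6 through the sigma framework. It reasoned that this would also make the intact ring a little less comfortable. The forecaster concluded that the methoxymethyl member would have the lower barrier. It guessed a figure for the gap as well.

Energies are given in electronic energy at ωB97M-V/def2-TZVP//B3LYP-D3(BJ)/def2-SVP in the gas phase, unless something else is named, and a barrier is counted from the minimum at the reactant end of the path. The blind forecast that the methoxymethyl member would have the lower barrier holds: the barrier in electronic energy above the minimum at the reactant end of the path at ωB97M-V/def2-TZVP//B3LYP-D3(BJ)/def2-SVP in the gas phase for the isobutyl member, 53.3 kcal/mol, is higher than that for the methoxymethyl member, 50.9 kcal/mol. As for the size of the gap, the blind forecast of 1.5 kcal/mol for the gap by which the methoxymethyl member would lie below the other, both barriers taken in electronic energy above the minimum at the reactant end of the path at ωB97M-V/def2-TZVP//B3LYP-D3(BJ)/def2-SVP in the gas phase, came out 0.9 kcal/mol too small, which counts as a hit. Taking the group on N6 as the one change between the members, the barrier in electronic energy above the minimum at the reactant end of the path at ωB97M-V/def2-TZVP//B3LYP-D3(BJ)/def2-SVP in the gas phase of the isobutyl member lies 2.4 kcal/mol above that of the methoxymethyl member.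

I go to the saddle points and take both breaking bonds in each. The methoxymethyl member has C2-N8 at 1.80 Å and N6-N9 at 2.23 Å at the transition state of the methoxymethyl member. The isobutyl member has C2-N8 at 1.79 Å and N6-N9 at 2.27 Å at the transition state of the isobutyl member.

The group sits on N6. Then I ask about N6-N9. N6-N9 at the transition state of the isobutyl member, 2.27 Å, is longer than that bond at the transition state of the methoxymethyl member, 2.23 Å. Bond orders are Wiberg bond orders in the IAO basis, at B3LYP-D3(BJ)/def2-SVP. I turn to C2-N8 and to how far the two breaking bonds have come: the two members are about the same in the C2-N8 distance, the mean share of their change in bond order that the two breaking bonds have made and the synchronicity, all at the transition state. On the place of the saddle point along the path, the transition state is late in both members.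

I move on to where the step ends. In the calculation, the reaction energy in electronic energy between the minima at the two ends of the path at ωB97M-V/def2-TZVP//B3LYP-D3(BJ)/def2-SVP in the gas phase for the methoxymethyl member, 23.6 kcal/mol, is lower than that for the isobutyl member, 26.2 kcal/mol.

One last check on the geometry's own functional and basis. The methoxymethyl member has a barrier for the methoxymethyl member of 43.3 kcal/mol in electronic energy above the minimum at the reactant end of the path at B3LYP-D3(BJ)/def2-SVP in the gas phase. The isobutyl member has a barrier for the isobutyl member of 45.5 kcal/mol in electronic energy above the minimum at the reactant end of the path at B3LYP-D3(BJ)/def2-SVP in the gas phase.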